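What has to change in this step, `C1(NN(c2ccccc2)[CH2:8]N(C)c2ccccc12)=O.[N:9]1([O:7])C(c2ccccc2C1=O)=O>>c12N(C)[CH:8]N(c3ccccc3)NC(c1cccc2)=O.O=C1[N:9]([OH:7])C(=O)c2c1cccc2`, and how high is its barrier?

Take the bonds as drawn: H8-O7 forms and C8-H8 breaks. The drawing shows a hydrogen atom transfer to the phthalimide N-oxyl radical.

Now look at what stands around those atoms. The substrate holds a seven-membered ring fused to a benzene ring. C8 is the ring methylene carbon, and H8 is one of its two hydrogens. One neighbour of C8 is a nitrogen that bears the methyl group and is joined to the benzene ring. The other neighbour is a nitrogen that bears the phenyl group and is bonded to the amide nitrogen. On the other partner, O7 carries the unpaired electron and is bonded to N9, and N9 is bonded to both carbonyl carbons. In the products, C8 carries the unpaired electron and O7 carries the former H8.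

How long are the two reacting bonds at the transition state? The computed structure shows an H8-O7 distance of 1.29 Å and C8-H8 at 1.27 Å at the transition state. Set beside these are C8-H8 at 1.09 Å at the start of the path and H8-O7 at 0.98 Å at the path's end.

And what of N9-O7, drawn single on both sides? The computed lengths are N9-O7 at 1.25 Å at the reactant end of the path, N9-O7 at 1.32 Å at the saddle point and N9-O7 at 1.37 Å at the path's end.

How high is the barrier, then? For the energies, counting starts at the two partners' complex, in gas-phase electronic energy. The energies and geometries rest on the neural network potential OrbMol v2. The potential was trained to match ωB97M-V/def2-TZVPD. A small network trained on like steps at the potential's target DFT level corrected the electronic energies. The hydrogen transfer comes out with a barrier of 21.9 kcal/mol. The start is one located arrangement of the partners, in one conformer, which need not be the lowest.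

Where does the step finish? The computation shows a reaction energy that comes to 9.6 kcal/mol, from start to end of the path, the products lying together as one complex. Zero-point energy is missing from the electronic energies, and a hydrogen moves in this step.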